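In the reaction as drawn, `c1c(c(Cl)ccc1)-c1ccsc1[CH:2]=[O:6].CN1C(=C(S[C:4]1)C)C.CO>>s1ccc(c1[C@H:2]([c:4]1[n+](C)c(C)c(C)s1)[O-:6])-c1c(cccc1)Cl.CO`, C2 is the carbon of an aldehyde group on a thiophene ring, bonded to O6 and to the ring carbon beside sulfur. The other ring carbon next to that one carries a chlorophenyl group, with the chlorine on the carbon adjacent to the link between the rings. The trimethylthiazolylidene is a five-membered ring with methyl groups on nitrogen and on both carbons of its ring double bond. Within that ring, C4 is the carbene carbon, bonded to sulfur and to the nitrogen. The methanol stands unchanged on both sides.

The change drawn is an addition of an N-heterocyclic carbene to an aldehyde, with methanol beside the oxygen.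

Between the two sides, C2-C4 forms and O6-C2 drops to a single bond. In the product, O6 carries a formal negative charge and the ring nitrogen a formal positive charge, while C2 bears hydrogen, O6, C4 and the thiophene ring.

Throughout this discussion, the Wiberg bond orders stem from GFN2-xTB. What separates C2 and C4 at the saddle, and how much double-bond character does O6-C2 keep there? The computed structure shows C2-C4 at 2.05 Å at the saddle, with a bond order of 0.37 for C2-C4. For the carbon-oxygen bond, the computation yields a bond order of 1.55 for O6-C2. For comparison, the computed structures place C2-C4 measuring 1.53 Å at the path's product end.

How high does the barrier lie, and how do the two sides compare in energy? Values are gas-phase free energy (low modes treated after Grimme, at 298 K and 1 atm), measured from the minimum at the start of the path; at the reactant end the molecules form one complex. OrbMol v2 (a neural network potential) yielded energies and geometries. The potential approximates ωB97M-V with def2-TZVPD. A small network taught on like steps at the potential's target DFT level adjusted the electronic energies and left the geometries unchanged. The computation shows a barrier of 8.3 kcal/mol. The step comes out with a -1.5 kcal/mol reaction energy, from the first minimum to the last, where the products remain together as one complex. Only one starting arrangement and conformer of the partners was followed. The drawing leaves out a hydrogen bond from a hydroxyl hydrogen of the methanol to O6, present at all three points. The thermal terms were taken from the potential without the correction.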